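The bonds to make and break stand in `C[C@@H:8](C1CCCC1)[C:6](=O)[CH:4]=[N+:3]=[N-:9]>>C[C@@H:8](C1CCCC1)[CH:4]=[C:6]=O.[N:3]#[N:9]`: C8-C4 has to form, while C8-C6 and C4-N3 have to break. As drawn, from left to right, this step is a Wolff rearrangement.

The reactant is a neutral alpha-diazo ketone. C8 is a stereocentre carrying four different things: a methyl group, a hydrogen, a cyclopentyl ring and the carbonyl carbon C6. That ring has five carbons, all of them unlabelled, and it takes no part in any bond change of this step. The same goes for the methyl group and the hydrogen on C8. C6 holds the carbonyl oxygen by a double bond and has two carbon neighbours, C8 and C4. C4 carries one hydrogen and is doubly bonded to N3. N3 bears the formal plus charge and is doubly bonded to the terminal N9, which bears the formal minus charge. The two formal charges therefore sit on neighbouring nitrogens, and the molecule as a whole is neutral.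

Two molecules come out of this step. N3 and N9 leave as dinitrogen, where N3-N9 rises to a triple bond and neither nitrogen bears a formal charge. The other product is a ketene: C6-C4 rises to a double bond, C6 now bears only C4 and the oxygen, and C4 bears C8 and its hydrogen. As drawn, C8 carries the same stereo mark on both sides, with C4 standing where C6 stood in the written order.

Both barriers are electronic energies in the gas phase, counted from the reactant at its lowest located minimum, on geometries from B3LYP-D3(BJ)/def2-SVP. 42.5 kcal/mol at B3LYP/def2-SVP, 42.0 kcal/mol at B3LYP-D3(BJ)/def2-SVP: this step's barrier moves by -0.5 kcal/mol between the two. Of its class 101 steps are computed alike: for them that move has a median of 0.0 kcal/mol, and eight of ten lie between -0.7 kcal/mol and +0.8 kcal/mol: this step lies inside that span. Between B3LYP/def2-SVP and B3LYP-D3(BJ)/def2-SVP the class's median move is small, 0.0 kcal/mol: on a next step of this class computed alike it is the allowance that counts: 0.8 kcal/mol around the barrier at B3LYP/def2-SVP with the median added, as in eight of ten or more of these steps. For this step the sum is 42.5 kcal/mol and the barrier at B3LYP-D3(BJ)/def2-SVP 42.0 kcal/mol: 0.5 kcal/mol apart, within the allowance; without the median added the miss is 0.5 kcal/mol; this step is itself among the 101 steps counted. With the geometries unchanged, a better level, ωB97M-V/def2-TZVP, gives this step a barrier of 33.7 kcal/mol.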